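What barrier separates the two sides of `C[c:8]1o[n:4][c:6](O)[c:1]1C>>C[C:8]12O[N:4]1[C:6](O)=[C:1]2C`? The bonds that change in this step: a carbon-nitrogen bond forms, an aromatic carbon-carbon bond becomes a double bond, an aromatic carbon-carbon bond becomes a single bond, an aromatic carbon-nitrogen bond becomes a single bond, an aromatic carbon-oxygen bond becomes a single bond and an aromatic nitrogen-oxygen bond becomes a single bond; the members of its class, steps that start from one molecule, drawn from two public data sets and recomputed here, share this pattern. In the steps of one class the same bonds change and the same ones share an atom; the members have at most 10 non-hydrogen atoms.

A methyl group stands on C8 and another on C1, a hydroxyl group stands on C6, and N4 carries no substituent. The reactant is an isoxazole, a five-membered ring that runs from C8 through the ring oxygen to N4, then to C6 and C1, and back to C8. C8 and N4 are both bonded to the ring oxygen, C6 lies between N4 and C1, and C1 lies between C6 and C8. The product is an isomer of the reactant.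

C8-N4 forms across the ring, joining the two atoms that flank the oxygen. C8-C1 drops to a single bond, C6-N4 drops to a single bond, and C6-C1 rises to a double bond. The product is bicyclic: the new bond is shared by a three-membered ring of C8, the oxygen and N4 and a four-membered ring of C8, N4, C6 and C1. C8 now bears four single bonds, to its methyl group, the oxygen, N4 and C1, and N4 bears three, to the oxygen, C8 and C6. The double bond of the four-membered ring joins C6, with its hydroxyl group, to C1, with its methyl group.

B3LYP-D3(BJ)/def2-SVP for energies, geometries and harmonic frequencies alike, an ideal gas at 298.15 K and 1 atm; in this class one molecule passes through the saddle point, and barriers count from the minimum at the reactant end of the path. A Gibbs free energy of activation adds to the electronic barrier the changes in zero-point energy, thermal enthalpy and, times minus the temperature, entropy. In free energy the barrier of this step reads 89.8 kcal/mol, in electronic energy 93.4 kcal/mol: they differ by the correction, -3.6 kcal/mol. A lone molecule gives up neither its translation nor much of its rotation on the way up, so the entropy term stays small: -0.6 kcal/mol. In the 32 steps counted for this class the median correction is -3.5 kcal/mol, four in five from -4.0 kcal/mol to -2.4 kcal/mol; this step's correction lies inside that range. An estimate for a further step of the class: its electronic barrier with 3.5 kcal/mol taken off, give or take 1.1 kcal/mol; at least four counted steps in five bear that out. Here: 93.4 kcal/mol less 3.5 kcal/mol leaves 89.9 kcal/mol, against 89.8 kcal/mol computed: 0.1 kcal/mol apart, inside the margin.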